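On seeing the structures, the forecaster thought of a formyl group changing hands inside a small ring. It reasoned that the aldehyde carbon would move from the vinyl carbon to the formate carbon while the formate carbon gave up its oxygen. The forecaster pictured the four reacting atoms as a four-membered ring at the transition state. Such a ring was expected to cost a good deal of energy. The forecaster thought that the lone pairs on the ester oxygen and the carbonyl group on the migrating carbon would ease the electron flow somewhat, but it reasoned that the barrier should stay above what rearrangements through roomier rings need. That reasoning gave the forecaster its guess for the barrier.

On the look of the transition state, the forecaster argued that bond making and bond breaking would be tightly coupled in so small a ring, so it expected a central transition state. For the two breaking bonds it expected unequal stretching. The carbon-carbon bond should be stretched considerably. The carbon-oxygen bond should be stretched to a smaller degree, the forecaster reasoned, since that bond was thought to be the shorter one to begin with and its cleavage was expected to be helped by the growing ketene double bond.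

Now to the structures as drawn. The reactant is `C=[C:2]([O:9][CH:3]=O)[CH:5]=O`. C2 carries a methylene group, the aldehyde carbon C5 and the oxygen O9, and O9 in turn carries the formyl carbon C3. The products are the ketene `C=[C:2]=[O:9]` and the dialdehyde `O=[CH:3][CH:5]=O`. Between reactant and products, C3-C5 forms, C2-C5 breaks and C3-O9 breaks. C2, C5, C3 and O9 make up a ring of four atoms at the transition state.

What does that ring look like at the saddle point? The calculation gives C3-C5 at 1.92 Å and C2-C5 at 1.77 Å and C3-O9 at 1.92 Å at the transition state. Among the two bonds to the migrating carbon, C2-C5 at the transition state, 1.77 Å, is shorter than C3-C5, 1.92 Å. For what comes next, by bond order is meant the Wiberg bond order in the IAO basis, by charge the IAO charge, at B3LYP-D3(BJ)/def2-SVP on the data set's geometries. The calculation finds a C3-C5 bond order of 0.40 at the transition state, beside a C2-C5 bond order of 0.57. For the two breaking bonds, the bond order of C3-O9 at the transition state, 0.34, is smaller than that of C2-C5, 0.57. The bond that stays in the ketene shows a C2-O9 bond order of 1.50 at the transition state. On how far each has come: C3-O9 stands at 68% of its change in bond order, and C2-C5 stands at 44% of its change in bond order. The guess that the carbon-oxygen bond would be stretched less than the carbon-carbon bond does not hold. For the new bond, C3-C5 stands at 42% of its change in bond order. Over the whole ring, on average the three forming and breaking bonds stand at 51% of their change in bond order.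

The next question is how high the saddle point stands. A word on conventions: unless something else is named, an energy here is an electronic energy at B3LYP-D3/TZVP in the gas phase, and a barrier is counted from the reactant as the data set optimised it on its own. The energies are the RGD1 data set's own, at B3LYP-D3/TZVP; the set assigned the saddle point to this reaction with a trained classifier and reports no path followed from it at a DFT level; bond orders and charges are ours, at B3LYP-D3(BJ)/def2-SVP on the data set's geometries. The calculation gives a barrier of 81.4 kcal/mol in electronic energy at B3LYP-D3/TZVP in the gas phase (above the reactant as the data set optimised it on its own). For the two sides it gives a reaction energy in electronic energy at B3LYP-D3/TZVP in the gas phase (between the molecules of the two sides, each as the data set optimised it on its own) that comes to 24.8 kcal/mol. The way back from ketene and dialdehyde has a 56.6 kcal/mol reverse barrier in electronic energy at B3LYP-D3/TZVP in the gas phase (above the separate products, each as the data set optimised it on its own).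

That leaves the verdicts, item by item. On the barrier: the blind forecast of 47.0 kcal/mol for the barrier in electronic energy at B3LYP-D3/TZVP in the gas phase (above the reactant as the data set optimised it on its own) lies 34.4 kcal/mol under the calculated value. On the place of the transition state: the blind forecast that the transition state would be central holds: the saddle point is central. On the carbon-carbon bond that breaks: the blind forecast of 2.02 Å for C2-C5 at the transition state is 0.25 Å longer than the calculated value. On the carbon-oxygen bond that breaks: the forecast of 1.82 Å for C3-O9 is 0.10 Å shorter than the calculated value and counts as a hit.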